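A: Take `CO[C:1](=[CH2:6])[O:7][CH2:8]/[CH:3]=[CH:5]/c1ccncc1`. Two rival paths leave this one structure, and both arrive at `CO[C:1]([CH2:6][C@H:5](c1ccncc1)[CH:3]=[CH2:8])=[O:7]`. The change as drawn is `CO[C:1](=[CH2:6])[O:7][CH2:8]/[CH:3]=[CH:5]/c1ccncc1>>CO[C:1]([CH2:6][C@H:5](c1ccncc1)[CH:3]=[CH2:8])=[O:7]`.

B: Walk me along the reacting chain before we separate the paths.

A: C6 is a methylene end, double-bonded to C1. C1 carries the methoxy group and is joined to O7. O7 is joined to C8, and C8 to C3. C3 is double-bonded to C5, and C5 carries the pyridine ring.

B: Which bonds does each path make or break?

A: The same ones on both. C6-C5 forms and O7-C8 breaks. C1-O7 rises to a double bond, and C8-C3 rises to a double bond. C6-C1 drops to a single bond, and C3-C5 drops to a single bond. C1 ends up as the carbon of the ester group, and C5 ends up bearing the pyridine ring, C6 and C3.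

B: Then the paths share every bond change. What tells them apart?

A: Their names. At the transition state, C6, C1, O7, C8, C3 and C5 form a ring of six atoms. On the chair path they lie roughly as in the chair form of cyclohexane, and on the boat path roughly as in its boat form.

B: That leaves two open questions. How far along the path does each saddle point stand, and how high is each barrier?

A: Take the position along the path to begin with. For the bonds, by bond order is meant the Wiberg bond order in the IAO basis, by charge the IAO charge, at B3LYP-D3(BJ)/def2-SVP. The transition state is early in both paths.

B: And the heights, counted from the common starting structure?

A: Energies are given in electronic energy at ωB97M-V/def2-TZVP//B3LYP-D3(BJ)/def2-SVP in the gas phase and a barrier is counted from the reactant at its lowest located minimum, unless something else is named. Going from the chair path to the boat path raises the barrier in electronic energy above the reactant at its lowest located minimum at ωB97M-V/def2-TZVP//B3LYP-D3(BJ)/def2-SVP in the gas phase by 1.6 kcal/mol, from 25.0 kcal/mol to 26.6 kcal/mol.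

B: What is the verdict between the two?

A: The chair path is favoured over the boat path, of the paths computed.

B: What sets the two saddle points apart? Take the balance between the bonds that change.

A: The synchronicity at the chair transition state, 0.65, is larger than that at the boat transition state, 0.59.

B: Which has come further on the chair path, C6-C5 or O7-C8?

A: At the chair transition state, C6-C5 is less advanced than O7-C8.

B: And on the boat path?

A: At the boat transition state, O7-C8 is further along than C6-C5.

B: What of the overall progress of those two bonds, and the charges on the atoms at their ends?

A: The two paths are about the same in the mean share of their change in bond order that the two forming and breaking bonds have made, the charge on C6, the charge on O7, the charge on C8 and the charge on C5, all at the transition state.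

B: Both paths reach the same product. How do the two reaction energies compare?

A: The reaction energy in electronic energy between the reactant and the product, each at its lowest located minimum at ωB97M-V/def2-TZVP//B3LYP-D3(BJ)/def2-SVP in the gas phase on the chair path, -33.0 kcal/mol, and that on the boat path, -33.0 kcal/mol, are about the same.

B: One last question. What do the barriers look like at the level that gave the geometries?

A: There, the barrier in electronic energy above the reactant at its lowest located minimum at B3LYP-D3(BJ)/def2-SVP in the gas phase on the chair path, 19.9 kcal/mol, is lower than that on the boat path, 21.0 kcal/mol.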